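I begin with what the forecaster could see: two structures, the list of bonds that change, the level and the medium. It could see no number from the calculation. I start from the same place and commit to one step at a time.

The reaction as drawn is `C[O:7][CH2:2]/[CH:1]=[CH:4]/O>>C[O:7][CH:4](O)[CH:1]=[CH2:2]`.

I read the drawing. O7 carries a methyl group and sits on C2 in the reactant. C2 is bonded to C1, and C1 is double-bonded to C4, which bears a hydroxyl group. In the product O7 sits on C4, beside that same hydroxyl, and C2 is a terminal methylene end. So the methoxy group travels from one end of a three-carbon frame to the other. C4-O7 forms and C2-O7 breaks. C4-C1 drops to a single bond, and C2-C1 rises to a double bond. That much is settled, and I go on.

Now I follow the forecaster. The forecaster reasoned that a concerted suprafacial shift of this kind would be orbitally disfavored. It pictured the methoxy oxygen bridging C2 and C4 with both bonds long and partial. It expected considerable positive charge on the allyl fragment. The forecaster argued that the hydroxyl on C4 would feed a lone pair into that fragment, which would ease the cost of charge on C4. The forecaster concluded that this help should bring its barrier estimate down.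

Then came the two ends of the step. It reasoned that the enol side would be high in energy. It thought the product, with two oxygens on one carbon and a plain terminal alkene, should be the more stable side. It expected the transition state to be pulled somewhat toward the reactant. C2-O7 should be stretched, and C4-O7 should remain longer. It reasoned that a migration of this sort would be symmetric in character, so it judged the position central.

I set that down and turn to the calculation.

Energies need a convention. Unless something else is named, an energy here is an electronic energy at ωB97M-V/def2-TZVP on geometries from B3LYP-D3(BJ)/def2-SVP in the gas phase, and a barrier is counted from the minimum at the reactant end of the path.

I take the two ends of the path first. The step has a reaction energy in electronic energy between the minima at the two ends of the path at ωB97M-V/def2-TZVP//B3LYP-D3(BJ)/def2-SVP in the gas phase that comes to -3.5 kcal/mol.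

How high is the climb between them? The calculation gives a 62.4 kcal/mol barrier in electronic energy above the minimum at the reactant end of the path at ωB97M-V/def2-TZVP//B3LYP-D3(BJ)/def2-SVP in the gas phase. The blind forecast of 38.0 kcal/mol for the barrier in electronic energy above the minimum at the reactant end of the path at ωB97M-V/def2-TZVP//B3LYP-D3(BJ)/def2-SVP in the gas phase came out 24.4 kcal/mol too low.

Now the top of that climb. The reacting atoms O7, C2, C1 and C4 form a ring of four atoms at the transition state. The optimised structure there has a single imaginary frequency of 265i cm-1. C2-O7 makes up 79% of the stretching of the two forming and breaking bonds in the imaginary mode, and C4-O7 makes up 21% of the stretching of the two forming and breaking bonds in the imaginary mode. Over the whole path, the path runs in one stage.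

I take the breaking bond next. The reactant has C2-O7 at 1.41 Å at the reactant end of the path. In the calculation the transition state has C2-O7 at 2.24 Å at the transition state. The forecast of 2.05 Å for C2-O7 came out 0.19 Å too short.

Now the forming bond. The product has C4-O7 at 1.40 Å at the product end of the path. The transition state has C4-O7 at 2.28 Å at the transition state. The forecast of 2.25 Å for C4-O7 came out 0.03 Å too short, which counts as a hit. Set side by side, C4-O7 at the transition state, 2.28 Å, is longer than C2-O7, 2.24 Å.

Lengths are one view, and bond orders are the next. The bond orders are of Wiberg's kind, in the IAO basis and the charges are IAO charges, at B3LYP-D3(BJ)/def2-SVP. The transition state carries C4-O7 with a bond order of 0.30 at the transition state and C2-O7 with a bond order of 0.35. Within the carbon frame I find C4-C1 with a bond order of 1.36 and C2-C1 with a bond order of 1.54.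

How far has each bond come? C4-O7 has covered 31% of the way to its product bond order, and C2-O7 has covered 64% of the way to its product bond order. Along the path C4-O7 lags behind C2-O7. The two forming and breaking bonds have made 47% of their change in bond order on average at the transition state.

On the question of position, the blind forecast that the transition state would be central holds: the transition state is central.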